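I start with what is drawn. The dipole is `[CH2-:4]/[N+:6](C)=[CH:1]/C#N`. Its C4 is a methylene end with the formal negative charge. N6 is positive and bears a methyl group. C1 bears the cyano group. The alkene is `[CH2:3]=[CH:2]C(C)(C)C`. C3 is its terminal methylene carbon, and C2 bears the tert-butyl group. C1-C3 forms and C4-C2 forms. That closes the five-membered ring of `C[N:6]1[CH2:4][C@@H:2](C(C)(C)C)[CH2:3][C@H:1]1C#N`. C3-C2 drops to a single bond, and so does N6-C1. The transition state has the endo shape.

How high is the climb? The forecaster reasoned that the tert-butyl group would sit near the ring-closing centres. It thought the alkene would have only alkyl donation to offer, so the electronic pairing with the cyano-bearing ylide should be ordinary. The barrier was therefore expected to lie above that of an unsubstituted alkene. For the reaction energy, the forecaster argued that trading two pi bonds for two sigma bonds and removing the formal charge separation should release energy. It reasoned that the lost conjugation with the cyano group and the closing of the ring would take some of that back.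

Now I need a convention: barriers are counted from the separated molecules; unless something else is named they are given in electronic energy, in the gas phase, at ωB97M-V/def2-TZVP//B3LYP-D3(BJ)/def2-SVP. With that fixed, I find a 5.6 kcal/mol barrier in electronic energy above the separated molecules at ωB97M-V/def2-TZVP//B3LYP-D3(BJ)/def2-SVP in the gas phase. The blind forecast of 14.0 kcal/mol for the barrier in electronic energy above the separated molecules at ωB97M-V/def2-TZVP//B3LYP-D3(BJ)/def2-SVP in the gas phase came out 8.4 kcal/mol too high. On the energy of the whole step, the blind forecast of -42.0 kcal/mol for the reaction energy in electronic energy between the separate, relaxed molecules of the two sides at ωB97M-V/def2-TZVP//B3LYP-D3(BJ)/def2-SVP in the gas phase came out 23.5 kcal/mol too high.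

That was the bare electronic number. I go on through the kinds of energy. Next, going from electronic energy to electronic energy with zero-point energy at B3LYP-D3(BJ)/def2-SVP in the gas phase raises the barrier, counted from the separated molecules, by 1.8 kcal/mol. For the enthalpy, going from electronic energy to enthalpy at B3LYP-D3(BJ)/def2-SVP in the gas phase raises the barrier, counted from the separated molecules, by 1.1 kcal/mol. The free energy of activation is the free energy of the saddle point minus that of the chosen starting point, thermal and entropic terms included. The calculation gives a 20.3 kcal/mol barrier in free energy (harmonic, 1 atm) above the separated molecules at ωB97M-V/def2-TZVP//B3LYP-D3(BJ)/def2-SVP in the gas phase. With the low modes treated differently, the same saddle point has a 21.0 kcal/mol barrier in free energy (low modes after Grimme, 1 atm) above the separated molecules at ωB97M-V/def2-TZVP//B3LYP-D3(BJ)/def2-SVP in the gas phase. Changing the standard state as well, I get a 19.2 kcal/mol barrier in free energy (low modes after Grimme, 1 M) above the separated molecules at ωB97M-V/def2-TZVP//B3LYP-D3(BJ)/def2-SVP in the gas phase.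

One question is left. From where do I count? There is a second starting point to try. For it I read a 9.9 kcal/mol barrier in electronic energy above the complex of the two partners at ωB97M-V/def2-TZVP//B3LYP-D3(BJ)/def2-SVP in the gas phase.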